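Which bonds have to be made and broken in `O=[C:5]=[CH:8]/[CH:4]=[CH:6]\[CH:3]=[CH:1]/c1ccoc1>>O=[C:5]1[CH:8]=[CH:4][CH:6]=[CH:3][C@@H:1]1c1ccoc1`, and how high is the barrier of this step?

The step drawn here, read from left to right, is a six-electron ring closure of a dienylketene to a cyclohexa-2,4-dienone.

The one bond to be made is C5-C1, which joins the two ends of an open chain of six carbons. No bond breaks outright: C5-C8 drops to a single bond, C4-C6 drops to a single bond and C3-C1 drops to a single bond, while C8-C4 rises to a double bond and C6-C3 rises to a double bond. In the reactant, C5 is the central carbon of the ketene, doubly bonded to the oxygen and to C8, and C8 bears one hydrogen. The C4-C6 double bond is drawn cis, with C8 and C3 on the same side of it. At the other end of the chain, C1 bears one hydrogen and a furan ring, attached through the ring carbon next but one to the ring oxygen. The product is a six-membered carbon ring closed by the new C5-C1 bond. It is a cyclic ketone with its carbonyl at C5, and C1 is a saturated stereocentre that keeps its hydrogen and its furan ring.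

In this class one molecule passes through the saddle point; level, geometries and harmonic frequencies: B3LYP-D3(BJ)/def2-SVP; an ideal gas, 298.15 K, 1 atm; barriers count from the reactant at its lowest located minimum.

A free energy of activation holds more than the electronic barrier: the changes in zero-point energy and thermal enthalpy, and the entropy change times minus the temperature.

This step's barrier is 15.4 kcal/mol in electronic energy and 16.7 kcal/mol in free energy: a correction of +1.3 kcal/mol.

122 steps counted for the class: a median correction of +1.3 kcal/mol, four in five between +0.5 kcal/mol and +2.1 kcal/mol; this step's correction lies inside that range.

To estimate a further step of this class, add 1.3 kcal/mol to its electronic barrier and expect to be within 0.8 kcal/mol, as for at least four in five counted steps.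

Checked on this step itself: 16.7 kcal/mol from the rule, 16.7 kcal/mol from the calculation, a distance of 0.0 kcal/mol, inside the margin.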